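`C[CH:3](C(O)(O)[C:1](O)=[O:8])[OH:9]`

The bonds to make, C1-H3 and O8-H9, and the bonds to break, C3-H3 and O9-H9, are read off the labelled reaction `C[CH:3](C(O)(O)[C:1](O)=[O:8])[OH:9]>>C[C:3](C(O)(O)[CH:1](O)[OH:8])=[O:9]`. In this step, as in every member of its class, a carbon-hydrogen bond forms, a hydrogen-oxygen bond forms, a carbon-hydrogen bond breaks, a hydrogen-oxygen bond breaks, a carbon-oxygen single bond becomes a double bond and a carbon-oxygen double bond becomes a single bond; the members are steps that start from one molecule, all from two public data sets and recomputed here. Membership goes by the changing bonds and by which of them share an atom, not by what else the molecule bears; the largest member has 10 non-hydrogen atoms.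

The reactant is a carboxylic acid on a chain of four carbons. C1 is the acid carbon: it bears a hydroxyl group, the double bond to O8 and a bond to the neighbouring chain carbon. That neighbour carries two hydroxyl groups of its own and links C1 to C3. C3 bears a methyl group, H3 and the hydroxyl oxygen O9, which holds H9. H3 passes from C3 to C1, and H9 passes from O9 to O8, so both hydrogens leave the alcohol end of the molecule and arrive at the acid end. C3-O9 rises to a double bond and C1-O8 drops to a single bond. At the saddle point the reacting atoms C1, H3, C3, O9, H9 and O8 form a ring of six atoms. The product is a ketone: C3 now bears the methyl group and the new double bond to O9, and C1 bears the former H3 and two hydroxyl groups, one of them the new O8-H9.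

Geometries from B3LYP-D3(BJ)/def2-SVP; on them electronic energies in the gas phase, barriers from the minimum at the reactant end of the path. At M06-2X/def2-TZVP this step's barrier is 71.1 kcal/mol, at ωB97M-V/def2-TZVP 70.5 kcal/mol: a move by -0.6 kcal/mol. Eight of ten of the 80 steps of its class computed alike show a move between -1.5 kcal/mol and -0.3 kcal/mol, with a median of -0.9 kcal/mol: this step lies inside that span. The barrier at ωB97M-V/def2-TZVP of a next step computed alike is estimated by its barrier at M06-2X/def2-TZVP with the class's median added, give or take 0.6 kcal/mol: eight of ten or more of the counted steps lay inside. 0.6 kcal/mol is this step's miss with nothing added, 0.3 kcal/mol its miss with the median added (71.1 kcal/mol gives 70.2 kcal/mol, against 70.5 kcal/mol at ωB97M-V/def2-TZVP); the second is within the allowance. The 80 steps counted include this step.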